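Begin with what the forecaster could see, and what it could not. The forecaster saw the structures and the bonds that change, and it saw no number from the calculation. You can read the same drawing: `[H]/[N:2]=[C:4](\C)C=C.C[NH:6][CH3:3]>>C=C[C:4](C)([NH:2][CH3:3])[NH:6]C`. Partner A is `[H]/[N:2]=[C:4](\C)C=C`, which bears N2 and C4, and partner B is `C[NH:6][CH3:3]`, which bears C3 and N6. What has to happen? N6 bonds to C4, and the methyl carbon C3 passes from N6 over to N2. So N6-C4 forms, C3-N2 forms, C3-N6 breaks, and C4-N2 drops to a single bond. The reacting atoms form a ring of four atoms at the transition state.

How would you price that from the drawing alone? The forecaster reasoned that a carbon changing partners would prefer a straight line between the departing and the arriving atom. It reasoned that the ring of four atoms would force a sharply bent angle at C3. The forecaster expected nothing in the substituents to relieve this. It judged that the methyl transfer would dominate the cost, and it guessed a barrier on the scale of a methyl shift of this kind. The forecaster pictured C3 roughly midway between the two nitrogens, with both partial bonds long. It expected the bond to N6 to be slightly shorter than the bond to N2, because the bond to the more electron-rich amine nitrogen would be the stronger one being surrendered. The forecaster concluded that the transition state would be central, because bonds would break and form to comparable extents.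

Now for the calculation. Keep one convention in mind: what follows is electronic energy at M06-2X/def2-TZVP on geometries from B3LYP-D3(BJ)/def2-SVP in the gas phase wherever nothing else is named, with each barrier counted from the complex of the two partners. What does it cost to bend both partners into shape, and what do they get back? The electronic distortion energy of partner A at B3LYP-D3(BJ)/def2-SVP in the gas phase, 55.0 kcal/mol, is smaller than that of partner B, 60.0 kcal/mol. Against that stands an electronic interaction energy of -41.3 kcal/mol between the two distorted partners at the transition state at B3LYP-D3(BJ)/def2-SVP in the gas phase. And how high is the climb from the complex of the two partners? In the calculation, the barrier in electronic energy above the complex of the two partners in the gas phase, always with the saddle point and the minima on both sides as optimised at B3LYP-D3(BJ)/def2-SVP, comes to 80.8 kcal/mol at B3LYP-D3(BJ)/def2-SVP, 81.6 kcal/mol at ωB97M-V/def2-TZVP and 82.5 kcal/mol at M06-2X/def2-TZVP. The blind forecast of 58.0 kcal/mol for the barrier in electronic energy above the complex of the two partners at M06-2X/def2-TZVP//B3LYP-D3(BJ)/def2-SVP in the gas phase lies 24.5 kcal/mol under the calculated value.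

And where does the step end? The calculation closes it with a reaction energy in electronic energy between the minima at the two ends of the path at M06-2X/def2-TZVP//B3LYP-D3(BJ)/def2-SVP in the gas phase that comes to -7.6 kcal/mol. How many stages does the path take? The path has a single stage.

Where does C3 stand between the two nitrogens? The optimised structure has C3-N2 measuring 2.27 Å at the transition state. The forecast of 2.12 Å for C3-N2 is 0.15 Å shorter than the calculated value and counts as a hit. Now the bond that C3 is leaving. The computed path opens with C3-N6 measuring 1.45 Å at the reactant end of the path and arrives at C3-N6 measuring 2.02 Å at the transition state. The forecast of 2.05 Å for C3-N6 is 0.03 Å longer than the calculated value and counts as a hit. Then look at the bond that joins the partners. The calculation has N6-C4 measuring 1.50 Å, and it ends with N6-C4 measuring 1.47 Å at the product end of the path.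

What about the electrons? The bond orders are of Wiberg's kind, in the IAO basis and the charges are IAO charges, at B3LYP-D3(BJ)/def2-SVP. Which pairing of frontier orbitals lies closer? The gap from the HOMO of partner A to the LUMO of partner B at B3LYP-D3(BJ)/def2-SVP, 8.6 eV, is larger than the gap from the HOMO of partner B to the LUMO of partner A at B3LYP-D3(BJ)/def2-SVP, 4.7 eV. Which way does charge go? Partner B has given up 0.31 e of charge at the transition state. N6 carries -0.39 e on N6 at the reactant end of the path and -0.21 e on N6 at the transition state. N2 carries -0.43 e on N2 at the reactant end of the path and -0.64 e on N2 at the transition state.

How far have the bonds come? C4-N2 comes in with a C4-N2 bond order of 1.08. N6-C4 stands at 92% of its change in bond order. C3-N2 stands at 44% of its change in bond order. C3-N6 stands at 55% of its change in bond order. Across the set, the three forming and breaking bonds have made 64% of their change in bond order on average. The blind forecast that the transition state would be central does not hold: this is a late transition state.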